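`C[n:7]1[n:9][n:8][c:6](-c2ccccc2C=O)[n:3]1`

I start with what is drawn. A methyl group sits on N7. An aryl ring sits on C6, and that ring carries a formyl group at the ortho position. The five ring atoms are N7, N9, N8, C6 and N3. The reaction as drawn is `C[n:7]1[n:9][n:8][c:6](-c2ccccc2C=O)[n:3]1>>C[N-:7][N+:3]#[C:6]c1ccccc1C=O.[N:9]#[N:8]`. As drawn, from left to right, this step is a loss of dinitrogen from a 2,5-disubstituted tetrazole to a nitrile imine. C6-N8 breaks. N7-N9 breaks. The atoms N9 and N8 leave as dinitrogen, and N3 stays bonded to C6 and N7.

What would one expect from these structures alone? The forecaster reasoned that the closed ring would give up its delocalization and two sigma bonds at once. It expected the strong triple bonds of the fragments to pay that back only late along the path. The forecaster judged that the substituents would change little. It expected the step to end uphill in electronic energy. The forecaster reasoned that dinitrogen would repay the lost bonds, but that the charge-separated dipole would keep the products above the reactant.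

Time for an energy. What follows is electronic energy at ωB97M-V/def2-TZVP on geometries from B3LYP-D3(BJ)/def2-SVP in the gas phase wherever nothing else is named, with each barrier counted from the reactant at its lowest located minimum. The calculation gives a 52.4 kcal/mol barrier in electronic energy above the reactant at its lowest located minimum at ωB97M-V/def2-TZVP//B3LYP-D3(BJ)/def2-SVP in the gas phase. The blind forecast of 42.0 kcal/mol for the barrier in electronic energy above the reactant at its lowest located minimum at ωB97M-V/def2-TZVP//B3LYP-D3(BJ)/def2-SVP in the gas phase lies 10.4 kcal/mol under the calculated value.

From where do I count? The reactant end of the path offers a starting point of its own. From it I get a 50.5 kcal/mol barrier in electronic energy above the minimum at the reactant end of the path at ωB97M-V/def2-TZVP//B3LYP-D3(BJ)/def2-SVP in the gas phase.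

Now I keep the geometries and change the method. On the geometries optimised at B3LYP-D3(BJ)/def2-SVP, the saddle point's and those of the minima on both sides, the barrier in electronic energy above the reactant at its lowest located minimum in the gas phase comes to 44.3 kcal/mol at B3LYP-D3(BJ)/def2-SVP, 43.5 kcal/mol at B3LYP/6-31G(d), 51.1 kcal/mol at M06-2X/6-311+G(d,p), 56.2 kcal/mol at ωB97X-D/def2-SVP and 52.4 kcal/mol at ωB97M-V/def2-TZVP. I take the shifts one at a time. In electronic energy in the gas phase, the change from B3LYP-D3(BJ)/def2-SVP to B3LYP/6-31G(d)//B3LYP-D3(BJ)/def2-SVP moves the barrier, counted from the reactant at its lowest located minimum, by 0.7 kcal/mol, which counts as about the same. Next, in electronic energy in the gas phase, the change from B3LYP-D3(BJ)/def2-SVP to M06-2X/6-311+G(d,p)//B3LYP-D3(BJ)/def2-SVP raises the barrier, counted from the reactant at its lowest located minimum, by 6.8 kcal/mol. Then, in electronic energy in the gas phase, the change from B3LYP-D3(BJ)/def2-SVP to ωB97X-D/def2-SVP//B3LYP-D3(BJ)/def2-SVP raises the barrier, counted from the reactant at its lowest located minimum, by 12.0 kcal/mol.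

Last I add the continuum media. Going from the gas phase to a conductor-like polarizable continuum model of toluene at B3LYP-D3(BJ)/def2-SVP, in electronic energy, raises the barrier, counted from the reactant at its lowest located minimum, by 1.5 kcal/mol. I switch the model and keep the medium: going from the gas phase to the SMD (solvation model based on density) continuum model of toluene at B3LYP-D3(BJ)/def2-SVP, in electronic energy, raises the barrier, counted from the reactant at its lowest located minimum, by 2.6 kcal/mol. Then I change the medium: going from the gas phase to a conductor-like polarizable continuum model of acetonitrile at B3LYP-D3(BJ)/def2-SVP, in electronic energy, raises the barrier, counted from the reactant at its lowest located minimum, by 2.7 kcal/mol. One more switch of model remains: going from the gas phase to the SMD (solvation model based on density) continuum model of acetonitrile at B3LYP-D3(BJ)/def2-SVP, in electronic energy, raises the barrier, counted from the reactant at its lowest located minimum, by 3.8 kcal/mol.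

Where does the step lead? The path ends on a 21.2 kcal/mol reaction energy in electronic energy between the minima at the two ends of the path at ωB97M-V/def2-TZVP//B3LYP-D3(BJ)/def2-SVP in the gas phase. I also find a 15.9 kcal/mol reaction energy in electronic energy between the minima at the two ends of the path at B3LYP-D3(BJ)/def2-SVP in the gas phase. The separated products give a 25.0 kcal/mol reaction energy in electronic energy between the separate, relaxed molecules of the two sides at ωB97M-V/def2-TZVP//B3LYP-D3(BJ)/def2-SVP in the gas phase. The blind forecast of 13.0 kcal/mol for the reaction energy in electronic energy between the separate, relaxed molecules of the two sides at ωB97M-V/def2-TZVP//B3LYP-D3(BJ)/def2-SVP in the gas phase lies 12.0 kcal/mol under the calculated value.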